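Notes to self on this step: `N1(CC[C@@H](c2c[n:9]cc(Cl)c2)C1)C(CCC(F)(F)F)=O.C(NC)(=O)[CH2:6][Cl:8]>>c1c(c[n+:9](cc1[C@@H]1CCN(C(=O)CCC(F)(F)F)C1)[CH2:6]C(NC)=O)Cl.[Cl-:8]`.

The forecaster's first thought was that two neutral molecules would become a cation and an anion, and that with nothing around to shield the separating charges the barrier should suffer. The forecaster reasoned that N9 would use its lone pair to attack C6 from the rear and expel chloride in one concerted substitution. The forecaster expected the carbonyl beside C6 to help, because its low-lying antibonding orbital should mix with the breaking bond. The amide hydrogen and the ring hydrogens beside N9 were expected to offer weak contacts to the departing chloride. The large substrate should also stabilise the charge somewhat. Against that, the forecaster argued that the ring chlorine should make N9 a weaker nucleophile, and that the alkyl substituent would only partly compensate. It also expected that some contacts between the partners would need rearranging for a linear approach, with an unfavourable entropy term on top. For the geometry, the forecaster pictured a late transition state, with the carbon-chlorine bond stretched and the new bond moderately advanced.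

Now the drawing itself. N9 is the ring nitrogen of the substrate, and C6 is the methylene carbon of the chloroacetamide, bonded to Cl8. N9-C6 forms and C6-Cl8 breaks, and the product side shows a ring cation beside a chloride ion.

What happens here is a displacement of halide from an alkyl halide by a pyridine-type nitrogen.

A neural network potential named OrbMol v2 gave energies and structures.

Throughout these notes, gas-phase free energy (298 K, 1 atm, low modes after Grimme) is meant, measured from the two partners' complex, unless noted.

For this step the computation yields a 37.3 kcal/mol barrier, and the blind guess of 26.0 kcal/mol for the barrier was 11.3 kcal/mol too low. The barrier comes from one initial conformer.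

How far have the two bonds changed at the saddle point? Here GFN2-xTB supplied both the charges and the Wiberg bond orders. The computed structure has N9-C6 with a bond order of 0.41 at the saddle point and C6-Cl8 with a bond order of 0.45. On the charge side, the substrate has given up charge at the transition state, and the chloroacetamide has taken up charge at the saddle point.

Lengths next, for the nitrogen side: N9-C6 at 1.48 Å at the path's product end, against N9-C6 at 1.92 Å in the transition structure. The guess of 1.98 Å for N9-C6 proved 0.06 Å too long.

The chlorine side has C6-Cl8 of length 1.79 Å at the start of the path, against C6-Cl8 at 2.38 Å at the transition state. The guess of 2.35 Å for C6-Cl8 came out 0.03 Å too short. The potential mimics ωB97M-V/def2-TZVPD.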